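Take the bonds that have to be made and broken in `c1cc([C:9]#[CH:6])co1.C1CO[BH:5]O1>>c1cc(/[CH:9]=[CH:6]/[B:5]2OCCO2)co1`. The step drawn here, read from left to right, is a hydroboration of an alkyne by a free monomeric borane, boron and hydrogen adding to one side over four centres. Which bonds do you find on the product side that are missing on the reactant side? C6-B5 and C9-H5 are new, and B5-H5 is gone: H5 passes from B5 to C9. What are the molecules? On the reactant side you have `[CH:6]#[C:9]c1ccoc1`, a furan ring of five atoms with one oxygen among them, carrying a carbon-carbon triple bond on a ring carbon that has no bond to that oxygen. C9 is the alkyne carbon joined to the ring, and C6 is the terminal carbon, with one hydrogen of its own. Beside it stands `[BH:5]1OCCO1`, a five-membered ring of B5, two oxygens and two methylene carbons, and B5 bears H5 as well. On the product side you have one molecule, `[CH:6](=[CH:9]\c1ccoc1)/[B:5]1OCCO1`. What do you see at the reacting atoms there? C6-C9 is drawn as a double bond. C6 carries B5 and its own hydrogen, while C9 carries the former H5 and the furan ring. Across that double bond, B5 and H5 are drawn on the same side, with the furan ring opposite B5. Both levels are run on one set of geometries, from B3LYP-D3(BJ)/def2-SVP; the energies are electronic, in the gas phase; reaction energies are differences between the separate, relaxed molecules of the two sides. At M06-2X/def2-TZVP this step's reaction energy is -49.3 kcal/mol; at ωB97M-V/def2-TZVP it is -51.1 kcal/mol, a shift of -1.8 kcal/mol. Over 104 counted steps of this class, the same change of level shifts the reaction energy by -1.9 kcal/mol in the median, by -2.3 kcal/mol to -1.4 kcal/mol in eight of ten; among those counted, this step lies inside that span. For a further step of this class, the estimate of the reaction energy at ωB97M-V/def2-TZVP is the value at M06-2X/def2-TZVP less 1.9 kcal/mol, give or take 0.5 kcal/mol (how far that span reaches from its median); that margin is on the change of level alone. On this step: -49.3 kcal/mol less 1.9 kcal/mol gives -51.2 kcal/mol; the calculation at ωB97M-V/def2-TZVP has -51.1 kcal/mol, 0.1 kcal/mol away, inside the margin.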